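Start with the groups around the reacting atoms, and read them off this drawing: `C[CH:5](N)[NH:9][CH:8](C)[CH:1](O)O>>C/[C:5](N)=[NH+:9]\[CH-:8]C.O[CH2:1]O`. The class of this step gathers steps that start from one molecule, drawn from two public data sets and recomputed at one level, in each of which, as here, a carbon-hydrogen bond forms, a carbon-carbon bond breaks, a carbon-hydrogen bond breaks and a carbon-nitrogen single bond becomes a double bond. Membership goes by the changing bonds and by which of them share an atom, not by what else the molecule bears; the largest member has 10 non-hydrogen atoms. What do you see at C1? You see two hydroxyl groups, one hydrogen and the bond to C8. And at C8? It carries a methyl group, one hydrogen and N9. N9 bears one hydrogen of its own and links C8 to C5. C5 in turn carries a methyl group, an amino group and H5, the one hydrogen on that carbon. You are looking at one open chain with no ring in it. Which bonds change? C1-C8 breaks, and the chain parts into two molecules. C5-H5 breaks as well, and C1-H5 forms as the new bond. Where does H5 end up? On C1, the carbon of methanediol, `OCO`, which now bears two hydroxyl groups and two hydrogens. And the other product, `C[CH-:8]/[NH+:9]=[C:5](\C)N`? It is drawn with two formal charges: C5 has a double bond to N9, N9 bears the positive charge and its hydrogen, and C8 bears the negative charge with its methyl group and one hydrogen. The two barriers told here count from the minimum at the reactant end of the path; in this class one molecule passes through the saddle point; all at B3LYP-D3(BJ)/def2-SVP in the gas phase, the geometries and harmonic frequencies too. No vibration is ever at rest; what all of them keep at absolute zero is the zero-point energy, and its change enters the barrier. For this step the calculation gives 89.2 kcal/mol in electronic energy and 83.0 kcal/mol with zero-point energy: its correction is -6.2 kcal/mol. Among 69 steps of this class the correction runs from -6.5 kcal/mol to -4.4 kcal/mol in four cases of five, with -5.8 kcal/mol as its median; the step told here lies inside that range. A margin of 1.4 kcal/mol around the electronic barrier less 5.8 kcal/mol took in at least four in five of these steps: keep it for a further step. The rule's answer for this step is 83.4 kcal/mol, the calculated barrier 83.0 kcal/mol; they part by 0.4 kcal/mol: inside the margin.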